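`CC(C)(C)O[C:7](=[CH2:9])[CH2:5][Se@@:1](C)=[O:3]>>CC(C)(C)O[C:7]([CH2:9][O:3][Se:1]C)=[CH2:5]`

`CC(=O)N(C)[C:7](=[CH2:9])[CH2:5][Se@:1](C)=[O:3]>>CC(=O)N(C)[C:7]([CH2:9][O:3][Se:1]C)=[CH2:5]`

One class holds both reactions shown: taken from left to right as drawn, either one is a [2,3]-sigmatropic rearrangement of an allylic sulfoxide or selenoxide (the Mislow-Evans type).

The single change between the two structures is one group: a tert-butoxy group, bound through its oxygen, in the tert-butoxy member, and an acetyl(methyl)amino group, bound through its nitrogen, in the acetyl(methyl)amino member. On the left-hand side of each reaction stands an allylic selenoxide: Se1 bears a methyl group and a doubly bonded O3, and is joined through C5 to C7, which carries a double bond to the terminal methylene C9. On the right-hand side, C9 is bound to O3, O3 to Se1, and Se1 to the methyl group, while C5 is now the terminal methylene, double-bonded to C7. In both members, C9-O3 is a new bond on the right-hand side, and C5-Se1 is lost. C7-C5 rises to a double bond. C9-C7 drops to a single bond, and Se1-O3 drops to a single bond. The changed group sits on C7 on both sides, an atom whose bonds change, between C5 and C9. Se1 and O3 lie beyond C5 on the left-hand side and beyond C9 on the right-hand side.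

Both reaction energies are defined alike: the difference between the reactant and the product, each at its lowest located minimum, with the left-hand side subtracted; neither the level nor the medium changes: each number is a reaction energy at B3LYP-D3(BJ)/def2-SVP in the gas phase; a difference of 1.0 kcal/mol or less is too close to call; above that, the lower reaction energy is the more negative or less positive one; neither kind of energy has structures of its own: structures and harmonic frequencies are those of B3LYP-D3(BJ)/def2-SVP; the conditions behind a free energy are an ideal gas at 1 atm for each molecule, and 298.15 K.

Taken in electronic energy, the reaction energy is -16.8 kcal/mol in the tert-butoxy member's case and -14.9 kcal/mol in the acetyl(methyl)amino member's; the two differ by 1.9 kcal/mol, with the tert-butoxy member the lower.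

For the reaction energy in free energy the calculation returns -16.3 kcal/mol for the tert-butoxy member and -14.2 kcal/mol for the acetyl(methyl)amino member: the tert-butoxy member is lower in reaction energy by 2.1 kcal/mol.

Subtracting the tert-butoxy member's reaction energy from the acetyl(methyl)amino member's gives the energy of a formal exchange: the acetyl(methyl)amino member's reaction forwards, the tert-butoxy member's backwards.

The step from electronic energy to free energy changes the reaction energy of the tert-butoxy member by +0.5 kcal/mol and that of the acetyl(methyl)amino member by +0.7 kcal/mol: the difference goes from +1.9 kcal/mol to +2.1 kcal/mol, a change of 0.2 kcal/mol.

From 59 reactions of this class 66 pairs were formed and counted: the median shift of a reaction energy is 0.5 kcal/mol in size, the median change of a difference 0.5 kcal/mol; eight in ten differences change by 0.9 kcal/mol or less; for the 39 pairs that can be ranked in electronic energy, the ranking in free energy is the same in 33, reversed in none and too close to call in 6; the pairs counted for the class include this pair.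

If a pair is a new one of this class, the difference in electronic energy is kept as the estimate in free energy, with 0.9 kcal/mol either way covering eight cases out of ten; the lower member stays the lower in 33 of 39 pairs that can be ranked; in this class one reaction energy alone shifts no more than a difference changes: 0.5 kcal/mol against 0.5 kcal/mol in the median; the counts compare one setting with the other and give no verdict on the harmonic treatment.

For this pair the rule is off by 0.2 kcal/mol, a miss within the 0.9 kcal/mol that covers eight pairs in ten; in electronic energy as in free energy, the lower reaction energy belongs to the tert-butoxy member.

How often such an estimate holds was counted on some computed cases of the class; for further cases it may hold less often.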